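`CC[S@@:6](=O)[O:8][CH2:2][C:5]#[C:9]C1OCCO1`

Take the ring of five atoms in which the bonds change: S6, O8, C2, C5 and C9. Here is the reaction as drawn: `CC[S@@:6](=O)[O:8][CH2:2][C:5]#[C:9]C1OCCO1>>CC[S:6](=O)(=[O:8])[C:9](C1OCCO1)=[C:5]=[CH2:2]`. The step drawn here, read from left to right, is a [2,3] rearrangement of a propargyl sulfinate to an allenyl sulfone.

Now read the left-hand side with me. S6 carries the ethyl group, an oxygen joined by a double bond, and O8. O8 is joined to the methylene carbon C2, C2 is joined to C5, and C5 is joined by a triple bond to C9, which bears the dioxolane ring. On the right-hand side, you find S6 attached to C9 and O8 doubly bound to S6. C5 stands between two double bonds, one to C2 and one to C9. The ethyl group stays on S6, and the dioxolane ring stays on C9. C2 keeps its two hydrogens and becomes the outer carbon of the allene. So C9-S6 forms and C2-O8 breaks. That much you can read off the drawing. The path itself is still open.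

You need two conventions for the walk along it. First, unless something else is named, an energy here is an electronic energy at B3LYP-D3(BJ)/def2-SVP in the gas phase and a barrier is counted from the minimum at the reactant end of the path. Second, bond orders are Wiberg bond orders in the IAO basis.

Keep your eye on the atoms C9 and S6, and on the atoms C2 and O8. Once 26% of the stretch of the path in which the bonds change lies behind, the electronic energy at B3LYP-D3(BJ)/def2-SVP in the gas phase has come to 23.4 kcal/mol above the minimum at the reactant end of the path; C9-S6 measures 2.22 Å (bond order 0.29), C2-O8 measures 1.49 Å (0.85).

Do these two bonds change together or one after the other? Along the path C9-S6 changes before C2-O8. On the scale of the path, C9-S6 is half changed at 31% of the stretch of the path in which the bonds change, while C2-O8 is half changed at 61% of that stretch.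

Where does the transition state lie? The transition state comes at 55% of that stretch.

How high is it? The calculation finds a 26.0 kcal/mol barrier at B3LYP-D3(BJ)/def2-SVP in the gas phase, in electronic energy, above the minimum at the reactant end of the path. Beside it stands a 21.2 kcal/mol barrier at ωB97M-V/def2-TZVP//B3LYP-D3(BJ)/def2-SVP in the gas phase, in electronic energy, above the minimum at the reactant end of the path.

Which of your two bonds has come further at that saddle point? At the transition state, C2-O8 is less advanced than C9-S6.

And how far have the bond changes come there, taken on average? Judged by how far the bond changes have come at the transition state, 63% on average (under 40% early, over 60% late), the transition state is late; the per cent of the stretch says where it lies on the way, which is another measure. The path has a single stage.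

Go on now to the same two pairs of atoms, C9 with S6 and C2 with O8, at a point on the far side of the saddle. Once 98% of the stretch of the path in which the bonds change lies behind, the electronic energy at B3LYP-D3(BJ)/def2-SVP in the gas phase has come to 9.2 kcal/mol above the minimum at the reactant end of the path; C9-S6 measures 1.89 Å (bond order 0.67), C2-O8 measures 2.52 Å (0.04).

From the point at 98% of that stretch the energy has 13.2 kcal/mol yet to fall to the minimum at the product end of the path. For the step as a whole, the calculation gives a reaction energy of -4.0 kcal/mol at B3LYP-D3(BJ)/def2-SVP in the gas phase, in electronic energy, between the minima at the two ends of the path. Oxidised sulfur needs a larger basis than def2-SVP. B3LYP-D3(BJ)/def2-SVP puts this step's reaction energy too high: on the same geometries ωB97M-V/def2-TZVP gives -15.1 kcal/mol.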